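Student: How high is the barrier for the step `N#CC[C:4]1=[CH:3][CH2:9][S:7](=O)(=O)[C@@H:6]1c1ccccc1>>N#CC/[C:4]([CH:3]=[CH2:9])=[CH:6]\c1ccccc1.O=[S:7]=O`, and what does its transition state look like?

Tutor: Start with what a forecaster could see: the structures and the bonds that change. It could see no number from the calculation, neither a barrier nor a length. As drawn, from left to right, this step is a cheletropic loss of sulfur dioxide from a 3-sulfolene to a diene.

Read the drawing from the left. The five-membered ring holds S7, C6, C4, C3 and C9 in that order. S7 carries two oxygens, C6 carries the phenyl group, and C4 carries the cyanomethyl group. C9 is a methylene end, and the ring double bond lies between C3 and C4. C9-S7 and C6-S7 break, so sulfur dioxide leaves. C9-C3 rises to a double bond, C4-C6 rises to a double bond, and C3-C4 drops to a single bond.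

The forecaster pictured one concerted motion in which both carbon-sulfur bonds would break. The forecaster reasoned that the phenyl group on C6 would make C6-S7 cheaper to stretch than C9-S7. It expected the new C4-C6 double bond to gain conjugation with the phenyl ring. The forecaster expected C6-S7 to be clearly the longer bond at the transition state. The forecaster reasoned that the same phenyl group should lower the barrier of an unsubstituted sulfolene through that conjugation. The forecaster judged that both bonds would be stretched with the diene still forming, and that this would make the transition state central.

Now to the calculation, and first to the convention for its energies: unless something else is named, an energy here is a free energy (harmonic, 1 atm) at ωB97M-V/def2-TZVP on geometries from B3LYP-D3(BJ)/def2-SVP in the gas phase, and a barrier is counted from the minimum at the reactant end of the path. So how high is the climb? The calculation gives a barrier in free energy (harmonic, 1 atm) above the minimum at the reactant end of the path at ωB97M-V/def2-TZVP//B3LYP-D3(BJ)/def2-SVP in the gas phase that comes to 29.7 kcal/mol. The blind forecast of 30.0 kcal/mol for the barrier in free energy (harmonic, 1 atm) above the minimum at the reactant end of the path at ωB97M-V/def2-TZVP//B3LYP-D3(BJ)/def2-SVP in the gas phase came out 0.3 kcal/mol too high, which counts as a hit. For the step as a whole there is a reaction energy in free energy (harmonic, 1 atm) between the minima at the two ends of the path at ωB97M-V/def2-TZVP//B3LYP-D3(BJ)/def2-SVP in the gas phase that comes to 9.0 kcal/mol.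

What about the two bonds that break? The sulfone starts with a C9-S7 distance of 1.84 Å at the reactant end of the path and a C6-S7 distance of 1.88 Å. The bond to the methylene end comes in with a C9-S7 distance of 2.35 Å at the transition state. The forecast of 2.30 Å for C9-S7 came out 0.05 Å too short, which counts as a hit. The bond to the phenyl-bearing carbon stands at a C6-S7 distance of 2.28 Å. The forecast of 2.60 Å for C6-S7 came out 0.32 Å too long. C9-S7 at the transition state, 2.35 Å, is longer than C6-S7, 2.28 Å.

Lengths are one measure, and the electrons give another. By bond order is meant the Wiberg bond order in the IAO basis, by charge the IAO charge, at B3LYP-D3(BJ)/def2-SVP. The two bonds to sulfur show a bond order of 0.32 for C9-S7 at the transition state and a bond order of 0.34 for C6-S7. The carbon frame has a bond order of 1.40 for C9-C3, a bond order of 1.29 for C4-C6 and a bond order of 1.48 for C3-C4. The sulfur carries 1.89 e on S7 at the reactant end of the path and then 1.52 e on S7 at the transition state. The methylene end has -0.44 e on C9 at the reactant end of the path and then -0.31 e on C9 at the transition state. The phenyl-bearing carbon has -0.29 e on C6 at the reactant end of the path and then -0.18 e on C6 at the transition state.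

How does the change run along the path? Along the path the bonds change in one stage, and along the path C9-S7 and C6-S7 change together. C9-S7 has made 57% of its change in bond order at the transition state, and C6-S7 has made 53% of its change in bond order. The two breaking bonds have made 55% of their change in bond order on average. The blind forecast that the transition state would be central holds: this is a central transition state.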